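Given `C[C:2]#[N+:5][CH2-:3].c1csc([C:7]#[CH:9])c1>>C[C:2]1=[N:5][CH2:3][C:7](c2cccs2)=[CH:9]1` on the board, the forecaster thought at once of the carbene-like character that C2 should carry. The step drawn here, read from left to right, is a 1,3-dipolar cycloaddition of a nitrile ylide to an alkyne. Partner A is `[CH2-:3][N+:5]#[C:2]C`, which bears C2, C3 and N5, and partner B is `[CH:9]#[C:7]c1cccs1`, which bears C7 and C9.

Let us read the drawing together before we go any further. C2 bears a methyl group and is joined to N5, and N5 is joined to C3. In partner B the thienyl group stands on C7, and C9 is the terminal alkyne carbon. The two new bonds are C2-C9 and C3-C7. The product is drawn with a five-membered ring.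

Now we can follow the forecaster's line of thought at an easy pace. The forecaster reasoned that C2 would engage the terminal carbon C9 most strongly. It judged C9 to be the better acceptor because the thienyl group would polarize the alkyne. It thought the thienyl group would shield C7 as well. The forecaster concluded that C2-C9 should be the shorter of the two forming bonds at the saddle point and that C3-C7 should stay long. The forecaster argued that a dipole of this kind should be extremely reactive toward a conjugated alkyne. It reasoned that the barrier from the complex of the two partners should reflect that reactivity. The forecaster pictured the geometry of partner A as hardly changed at the saddle point. It concluded that the transition state should be early.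

We leave those thoughts on the left of the board and take up the calculation, one item at a time. What does the path look like? The path has a single stage.

How high is the climb? The level is ωB97M-V/def2-TZVP//B3LYP-D3(BJ)/def2-SVP in the gas phase, the energies are given in electronic energy and a barrier is counted from the complex of the two partners, unless something else is named. Level after level on the same structures (the saddle point and the minima on both sides, from B3LYP-D3(BJ)/def2-SVP), the barrier in electronic energy above the complex of the two partners in the gas phase reads 9.2 kcal/mol at B3LYP-D3(BJ)/def2-SVP, 8.5 kcal/mol at B3LYP-D3(BJ)/6-31G(d), 8.5 kcal/mol at PBE0-D3(BJ)/def2-TZVP, 11.7 kcal/mol at ωB97X-D/6-311+G(d,p) and 11.5 kcal/mol at ωB97M-V/def2-TZVP. The blind forecast of 9.0 kcal/mol for the barrier in electronic energy above the complex of the two partners at ωB97M-V/def2-TZVP//B3LYP-D3(BJ)/def2-SVP in the gas phase came out 2.5 kcal/mol too low.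

And the whole step, from one end to the other? Here the calculation has a -94.8 kcal/mol reaction energy at ωB97M-V/def2-TZVP//B3LYP-D3(BJ)/def2-SVP in the gas phase, in electronic energy, between the minima at the two ends of the path.

Let us go to the saddle point itself and take the two forming bonds in turn. The optimised structure has C2-C9 measuring 2.35 Å at the transition state. The forecast of 2.20 Å for C2-C9 came out 0.15 Å too short, which counts as a hit. At the other end of partner A we read C3-C7 measuring 2.66 Å. The forecast of 2.70 Å for C3-C7 came out 0.04 Å too long, which counts as a hit. For scale, we write beside these C2-C9 measuring 1.47 Å at the product end of the path and C3-C7 measuring 1.51 Å.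

What motion carries the system over the saddle? The calculation locates a single imaginary frequency of 300i cm-1. Of the stretching of the two forming bonds in the imaginary mode, C2-C9 makes up 46%, and of the stretching of the two forming bonds in the imaginary mode, C3-C7 makes up 54%.

We should fix our terms for the next column on the board. By bond order is meant the Wiberg bond order in the IAO basis, by charge the IAO charge, at B3LYP-D3(BJ)/def2-SVP. For the frontier orbitals, the gap from the HOMO of partner A to the LUMO of partner B at B3LYP-D3(BJ)/def2-SVP, 4.1 eV, is smaller than the gap from the HOMO of partner B to the LUMO of partner A at B3LYP-D3(BJ)/def2-SVP, 6.1 eV. At the saddle point, partner A has given up 0.16 e of charge at the transition state, and partner B has taken up 0.16 e of charge at the transition state.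

Now the bonds, atom pair by atom pair. The saddle point has C2-C9 with a bond order of 0.24 at the transition state and C3-C7 with a bond order of 0.15. On the alkyne and on partner A we also find C9-C7 with a bond order of 2.56 and C3-N5 with a bond order of 1.50. C2-C9 has made 21% of its change in bond order, and C3-C7 has made 15% of its change in bond order. The two forming bonds have made 18% of their change in bond order on average. The blind forecast that the transition state would be early holds: the saddle point is early.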